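The groups at the reacting atoms can be read directly from the drawing, `O=[S@:9](c1ccc(C(F)(F)F)cc1)[O:6][CH2:3][CH:2]=[CH2:1]>>O=[S@@:9](c1ccc(C(F)(F)F)cc1)([CH2:1][CH:2]=[CH2:3])=[O:6]`. The step drawn here, read from left to right, is a [2,3] rearrangement of an allyl sulfinate to an allyl sulfone. On the left stands the allyl sulfinate. Its sulfur, S9, carries three partners: an unlabelled oxygen drawn with a double bond, an aryl ring through one of its ring carbons, and O6 through a single bond. The aryl ring holds a trifluoromethyl group para to the sulfur. O6 links S9 to a chain of three carbons: the methylene carbon C3, which bears O6, the methine carbon C2, and the terminal methylene carbon C1, with the double bond of the chain drawn between C2 and C1. On the right stands the allyl sulfone. Its sulfur bears two doubly bonded oxygens, the aryl ring and one carbon of the chain, and that carbon is C1. C3 is now the terminal methylene carbon, and it holds no oxygen. The new bond is C1-S9, between the terminal carbon and the sulfur. C3-O6 breaks. Within the chain, C2-C3 rises to a double bond and C1-C2 drops to a single bond. O6-S9 rises to a double bond, and O6, which has two partners in the reactant, is a terminal oxygen on sulfur in the product. The atoms S9, O6, C3, C2 and C1 make up the ring of five atoms at the transition state. All energies are electronic energies in the gas phase; the two levels differ in how the energy is computed, not in the structures: the geometries are those of B3LYP-D3(BJ)/def2-SVP; a reaction energy is the difference between the reactant and the product, each at its lowest located minimum. From B3LYP-D3(BJ)/def2-SVP to ωB97M-V/def2-TZVP this step's reaction energy goes from 2.6 kcal/mol to -11.6 kcal/mol, a shift of -14.2 kcal/mol; the reaction energy's sign turns between the two levels. In this class, with 97 steps counted, shifts run from -15.5 kcal/mol to -13.5 kcal/mol in eight cases of ten, with a median of -14.6 kcal/mol; among those counted, this step lies inside that span. On a further step of the class, take 14.6 kcal/mol off its reaction energy at B3LYP-D3(BJ)/def2-SVP to estimate the one at ωB97M-V/def2-TZVP, with a margin of 1.1 kcal/mol, that span's farthest reach from its median; what the margin covers is the shift's spread among the counted steps, not the error of either level. On this step: 2.6 kcal/mol less 14.6 kcal/mol gives -12.0 kcal/mol, against -11.6 kcal/mol at ωB97M-V/def2-TZVP, 0.4 kcal/mol away, inside the margin.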